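`O=[C:1]1[CH2:2][C@@H:3](C2CC2)[O:9]1>>O=[C:1]=[O:9].C1CC1[CH:3]=[CH2:2]`

`O=[C:1]1[CH2:2][C@H:3](c2ccncc2)[O:9]1>>O=[C:1]=[O:9].c1cc([CH:3]=[CH2:2])ccn1`

The two reactions drawn here belong to one class: read from left to right, each is a loss of carbon dioxide from a beta-lactone ([2+2] cycloreversion to an alkene).

One change separates the two drawings: the group on C3 is a cyclopropyl ring in the cyclopropyl member and a pyridine ring, joined through the carbon para to its nitrogen, in the 4-pyridyl member. The rest is common to both. Each reactant is a four-membered ring of C1, C2, C3 and O9. C1 is the carbonyl carbon, bonded to its exocyclic oxygen, to C2 and to O9; C2 is a methylene; C3 carries one hydrogen and the varied group; O9 bridges C3 and C1. The group sits directly on a reacting atom: C3 is one end of the C3-O9 bond that breaks, and no atom of the group is itself labelled. In both reactions two ring bonds break, C2-C1 and C3-O9, and no bond forms between atoms that were apart. O9-C1 rises to a double bond, giving carbon dioxide from C1, O9 and the carbonyl oxygen. C2-C3 rises to a double bond, giving the alkene, with the cyclopropyl ring on C3 in the cyclopropyl member and the pyridine ring there in the 4-pyridyl member.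

One set of geometries, from B3LYP-D3(BJ)/def2-SVP, serves both kinds of energy, and the harmonic frequencies come from there too; no lower barrier is named where the two lie within 1.0 kcal/mol; both members' barriers are counted from the reactant at its lowest located minimum; all barriers here come from one level, B3LYP-D3(BJ)/def2-SVP, in the gas phase; the free energies are for 298.15 K, each molecule taken as an ideal gas at 1 atm.

For the cyclopropyl member the barrier in electronic energy is 33.3 kcal/mol, for the 4-pyridyl member it is 35.2 kcal/mol; the gap is 1.9 kcal/mol, and the lower barrier is the cyclopropyl member's.

The cyclopropyl member comes to a barrier of 30.0 kcal/mol in free energy, the 4-pyridyl member to one of 32.1 kcal/mol; the gap is 2.1 kcal/mol, and the lower barrier is the cyclopropyl member's.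

The barriers move by -3.3 kcal/mol for the cyclopropyl member and by -3.1 kcal/mol for the 4-pyridyl member between electronic energy and free energy; with its sign, as the 4-pyridyl member's barrier less the cyclopropyl member's, the gap reads +1.9 kcal/mol and then +2.1 kcal/mol: a move of 0.2 kcal/mol.

Taking the counted pairs of the class together, 196 pairs of 106 reactions, the same change of the kind of energy moves a barrier by 3.1 kcal/mol in the median and a pair's gap by 0.3 kcal/mol, sizes without sign; eight of ten gaps move by 0.7 kcal/mol or less; the order that is called in electronic energy, in 151 pairs, stands in free energy in 142, is turned round in none and is too close to call in 9; this pair is one of those counted.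

Where a further pair of the class comes in, the estimate of the gap in free energy is the gap in electronic energy, to within 0.7 kcal/mol in eight cases of ten; against a gap's 0.3 kcal/mol, a barrier's own median move is 3.1 kcal/mol: twice as much or more; how true the harmonic treatment is lies outside these numbers.

Worked on this pair: a move of 0.2 kcal/mol, within the allowance of 0.7 kcal/mol; and the order stands: the lower barrier is the cyclopropyl member's in electronic energy and in free energy.

How often such an estimate holds was counted on some computed cases of the class; for further cases it may hold less often.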